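`Fc1ccccc1-c1cc[n:7]cc1.[CH2:5]1[O:6][O:3]1`

The reacting nitrogen N7 of `Fc1ccccc1-c1cc[n:7]cc1` is the ring nitrogen of a pyridine: it carries no substituent, and a ring carbon bearing hydrogen stands on either side of it. The ring carbon opposite N7 bears a phenyl group, and that phenyl group has a fluorine on the carbon next to its point of attachment. The partner `[CH2:5]1[O:6][O:3]1` is the unsubstituted dioxirane: a three-membered ring of the methylene carbon C5 and the oxygens O3 and O6, in which the two oxygens are bonded directly to each other and each is bonded to C5. The step as drawn leads to `Fc1ccccc1-c1cc[n+:7]([O-:6])cc1` and `[CH2:5]=[O:3]`. The step drawn here, read from left to right, is an oxidation of a pyridine at nitrogen to its N-oxide by a dioxirane.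

Oxygen O6 is the atom that changes partners. The new bond N7-O6 forms, joining the ring nitrogen to this oxygen of the three-membered ring. In the same step O6-O3 breaks and O6-C5 breaks, which opens the three-membered ring and parts O6 from both of its neighbours. O3-C5, the bond that remains between them, rises to a double bond. N7 now bears O6 and a formal positive charge, and O6 bears a formal negative charge. C5, with its two hydrogens, is the carbon of formaldehyde, and O3 is its carbonyl oxygen. Neither reactant carries a formal charge.

Counted from the separated molecules: electronic energies, gas phase, geometries from B3LYP-D3(BJ)/def2-SVP throughout. From B3LYP-D3(BJ)/def2-SVP to B3LYP-D3(BJ)/def2-TZVP this step's barrier goes from 9.7 kcal/mol to 9.9 kcal/mol: by +0.2 kcal/mol. For that change the class's median is +0.9 kcal/mol over 33 steps computed alike; eight of ten lie between +0.2 kcal/mol and +2.2 kcal/mol; this step lies at the lower edge of that span. The allowance is larger than the size of the class's median move, +0.9 kcal/mol, and carries more weight; what carries over to a next step computed alike is the barrier at B3LYP-D3(BJ)/def2-SVP plus the class's median, with an allowance of 1.3 kcal/mol, as an estimate of the barrier at B3LYP-D3(BJ)/def2-TZVP: for eight of ten or more of the counted steps the allowance was enough. With no median added, this step's two barriers, 9.7 kcal/mol and 9.9 kcal/mol, are 0.2 kcal/mol apart; the sum with the median is 10.6 kcal/mol, 0.7 kcal/mol the distance left: within the allowance; on this step the median added makes the miss larger, not smaller. This step does not belong to the 33 steps counted.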